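How high is the barrier of this step, and is there one number for it or several?

Begin with the drawing: `c1coc([C:3](CCC/[CH:1]=[CH:8]/[CH:2]=[CH2:4])=[CH2:6])c1>>c1coc([C@@:3]23CCC[C@H:1]2[CH:8]=[CH:2][CH2:4][CH2:6]3)c1`. C3 carries a furan ring and the methylene end C6. A chain of three carbons runs from C3 to C1, and C1 opens the conjugated run C1, C8, C2, C4, which ends in the methylene carbon C4. Two bonds form, C4-C6 and C1-C3. C2-C8 rises to a double bond, while C4-C2, C8-C1 and C6-C3 each drop to a single bond. The product as drawn holds a five-membered ring fused to a six-membered ring, with the furan ring on a fusion carbon.

The step drawn here, read from left to right, is an intramolecular Diels-Alder reaction.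

At the saddle point of this path the ring fusion is trans.

Before any calculation, what would one guess from these structures? The forecaster reasoned that an unactivated diene and an unpolarized dienophile should react reluctantly. The forecaster argued that the tether should remove much of the entropic and orientational cost. It reasoned that the furyl group should offer some conjugative stabilisation at C3. It thought that the quaternary centre and the trans fusion should add some cost. For the overall step, the forecaster expected the change of two pi bonds into two sigma bonds to release energy. It thought that closing the trans-fused bicycle and losing conjugation between the alkene and the furan should give part of that back.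

Now to your question, since one saddle point can carry several numbers. The level is ωB97M-V/def2-TZVP//B3LYP-D3(BJ)/def2-SVP in the gas phase and the energies are given in electronic energy, unless something else is named; a barrier is counted from the reactant at its lowest located minimum.

On that footing the calculation gives a 28.4 kcal/mol barrier in electronic energy above the reactant at its lowest located minimum at ωB97M-V/def2-TZVP//B3LYP-D3(BJ)/def2-SVP in the gas phase. The blind forecast of 24.0 kcal/mol for the barrier in electronic energy above the reactant at its lowest located minimum at ωB97M-V/def2-TZVP//B3LYP-D3(BJ)/def2-SVP in the gas phase came out 4.4 kcal/mol too low.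

The path also has a starting point of its own. From there the same saddle point has a 26.1 kcal/mol barrier in electronic energy above the minimum at the reactant end of the path at ωB97M-V/def2-TZVP//B3LYP-D3(BJ)/def2-SVP in the gas phase.

Next, keep the geometries and change the level of theory. The barrier in electronic energy above the reactant at its lowest located minimum in the gas phase, always with the saddle point and the minima on both sides as optimised at B3LYP-D3(BJ)/def2-SVP, comes to 23.7 kcal/mol at B3LYP-D3(BJ)/def2-SVP, 24.2 kcal/mol at B3LYP-D3(BJ)/6-31G(d), 25.8 kcal/mol at M06-2X/6-31G(d) and 28.4 kcal/mol at ωB97M-V/def2-TZVP. Two of these can be read against the level of the geometries. Set against B3LYP-D3(BJ)/def2-SVP, B3LYP-D3(BJ)/6-31G(d)//B3LYP-D3(BJ)/def2-SVP moves the barrier, counted from the reactant at its lowest located minimum, by 0.4 kcal/mol, which counts as about the same, both in electronic energy in the gas phase. Set against B3LYP-D3(BJ)/def2-SVP, M06-2X/6-31G(d)//B3LYP-D3(BJ)/def2-SVP raises the barrier, counted from the reactant at its lowest located minimum, by 2.1 kcal/mol, both in electronic energy in the gas phase.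

And where does the step lead?

The path ends with a reaction energy of -30.5 kcal/mol in electronic energy between the minima at the two ends of the path at ωB97M-V/def2-TZVP//B3LYP-D3(BJ)/def2-SVP in the gas phase. The step also shows a reaction energy of -25.9 kcal/mol in electronic energy between the minima at the two ends of the path at B3LYP-D3(BJ)/def2-SVP in the gas phase. The two sides have a reaction energy of -30.5 kcal/mol in electronic energy between the separate, relaxed molecules of the two sides at ωB97M-V/def2-TZVP//B3LYP-D3(BJ)/def2-SVP in the gas phase. The blind forecast of -36.0 kcal/mol for the reaction energy in electronic energy between the separate, relaxed molecules of the two sides at ωB97M-V/def2-TZVP//B3LYP-D3(BJ)/def2-SVP in the gas phase came out 5.5 kcal/mol too low.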